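Start with what hangs on the reacting atoms in `[H]/N=C(/[CH:1]=[O:4])[C:2](O)([OH:7])[C:6](N)=O`. C1 is an aldehyde carbon, double-bonded to O4 and attached to the imine carbon. On the other side of that same imine carbon sits C2, which carries two hydroxyl groups, one of them O7 with its proton H7, and also the primary amide carbon C6. The product is `[H]/N=C(/[CH:1]([OH:4])[C:6](N)=O)[C:2](O)=[O:7]`. To get there, the amide carbon has to leave C2 and land on C1, and H7 has to cross from O7 to O4. In terms of bonds, C2-C6 breaks and C1-C6 forms, O7-H7 breaks and O4-H7 forms. C2-O7 rises to a double bond, and C1-O4 drops to a single bond. C2 ends as a carboxylic acid carbon and C1 as a carbinol carbon bearing the amide. At the transition state the reacting atoms form a ring of six atoms.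

What would one expect from the drawing alone? The forecaster reasoned that this is a neutral shift of an acyl-type carbon, with the proton transfer doing the job that a base would otherwise do. It thought that such a shift, with the amide carbon bridging two carbons, should cost a typical price for a neutral migration, and that the price here should be slightly greater. The forecaster expected the heavy atoms to move ahead of the proton, with C6 reaching for C1 while H7 would still rest on O7. From this the forecaster concluded that the path would fall into two stages over a single saddle. The forecaster judged that the transition state should sit midway along the path.

Now to the calculation. For the conventions, energies are given in electronic energy at B3LYP-D3(BJ)/def2-SVP in the gas phase, unless something else is named, and a barrier is counted from the minimum at the reactant end of the path; bond orders are Wiberg bond orders in the IAO basis and charges are IAO charges. The place to look on the way up is the carbon that has to let go of the amide group: 25% into the stretch of the path in which the bonds change, the electronic energy at B3LYP-D3(BJ)/def2-SVP in the gas phase stands at 37.4 kcal/mol above the minimum at the reactant end of the path; C1-C6 is 2.63 Å long (bond order 0.03), O4-H7 is 1.70 Å long (0.12), C2-C6 is 2.08 Å long (0.47), O7-H7 is 0.99 Å long (0.74). Where does the top of the hill lie? In the computed path, the transition state comes at 45% of the stretch of the path in which the bonds change. The height of that top comes out as a barrier of 46.5 kcal/mol in electronic energy above the minimum at the reactant end of the path at B3LYP-D3(BJ)/def2-SVP in the gas phase. A single-point energy on the same geometries gives a barrier of 54.6 kcal/mol in electronic energy above the minimum at the reactant end of the path at ωB97M-V/def2-TZVP//B3LYP-D3(BJ)/def2-SVP in the gas phase. On the height, the blind forecast of 31.0 kcal/mol for the barrier in electronic energy above the minimum at the reactant end of the path at B3LYP-D3(BJ)/def2-SVP in the gas phase lies 15.5 kcal/mol under the calculated value.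

Next comes the sequence of the bond changes. For the two carbon-carbon bonds, along the path C1-C6 lags behind C2-C6. For the proton's old bond, along the path O7-H7 lags behind C2-C6. The two bonds to H7 can be asked about as a pair, and here along the path O7-H7 and O4-H7 change together. The blind forecast that C1-C6 would change before O7-H7 along the path has the numbers leaning against it: past the saddle they put O7-H7 ahead, though not by enough on every measure for a firm call.

On the far side of the saddle, the things to check are where H7 now rests and how close C6 has come to its new partner: 76% into the stretch of the path in which the bonds change, the electronic energy at B3LYP-D3(BJ)/def2-SVP in the gas phase stands at 17.6 kcal/mol above the minimum at the reactant end of the path; C1-C6 is 1.97 Å long (bond order 0.63), O4-H7 is 0.99 Å long (0.74), C2-C6 is 2.64 Å long (0.01), O7-H7 is 1.68 Å long (0.12).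

As to the location of the saddle point, the blind forecast that the transition state would be central does not hold: judged by how far the bond changes have come, the transition state is early. Regarding the overall form of the path: the forecast that the path would run in two stages does not hold: the path runs in one stage.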